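The forecaster could see two reactants, `[H]/N=[C:9](\C)[O:3]C` and `N/[CH:2]=[CH:1]/O`, and one product, `[H]/N=[C:9](\C)[CH:1](O)[CH:2](N)[O:3]C`. It was also told which bonds change. It could not see a single length, bond order or energy of the saddle point.

What do the drawings alone say? In the first reactant C9 carries an imine nitrogen, a methyl group and the methoxy oxygen O3. In the second reactant C1 bears a hydroxyl group and C2 an amino group, and the two carbons are joined by a double bond. In the product C9-C1 is a new bond, O3-C2 is a new bond, and C9-O3 is lost. C1-C2 drops to a single bond. The reacting atoms C9, O3, C2 and C1 form a ring of four atoms at the transition state.

How high should the barrier be? The forecaster reasoned that a four-centre exchange across a double bond is costly for a neutral closed-shell pair. It thought that the polarisation of both partners would soften this cost. In the forecaster's view the amino group on C2 pushes electron density onto C1, so that C1 could attack C9 as a nucleophile. The forecaster pictured positive character building at C2 beside the amino group, and it expected O3 to be delivered to that carbon. The forecaster concluded that the barrier should lie below that of a nonpolar exchange of this kind.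

What should the two bonds to oxygen look like? The forecaster expected C9-O3 to be stretched but not gone at the transition state. It expected O3-C2 to be still long there, and longer than C9-O3.

Where should the transition state sit? The forecaster judged the product to be about as stable as the reactants. It reasoned that the transition state should therefore be central.

The RGD1 data set reports no path followed from this saddle point at a DFT level; it assigned the saddle point to this reaction with a trained classifier. The saddle point and the energies are the set's: electronic energies at B3LYP-D3/TZVP in the gas phase, each side as the set optimised it, each molecule on its own. Ours, at B3LYP-D3(BJ)/def2-SVP on the set's geometries, are the bond orders (Wiberg, IAO basis) and the IAO charges.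

How long are the changing bonds at the saddle point? The optimised structure has C9-C1 measuring 1.65 Å at the transition state, with a bond order of 0.79 for C9-C1.

Next comes the breaking bond to oxygen. In the same structure one finds C9-O3 measuring 1.58 Å. On this bond, the forecast of 1.95 Å for C9-O3 was 0.37 Å too long.

And the new bond to oxygen? The geometry shows O3-C2 measuring 2.19 Å. The forecast of 2.10 Å for O3-C2 was 0.09 Å too short, which counts as a hit.

How far has each bond come in bond order? For the two bonds at C9: C9-C1 has made 81% of its change in bond order, and C9-O3 has made 36% of its change in bond order. For the bond between oxygen and C2, O3-C2 has made 19% of its change in bond order. The carbon-carbon bond of the former alkene has a bond order of 1.05 for C1-C2.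

What does this give as a whole? By the bond orders, the three forming and breaking bonds have made 46% of their change in bond order on average. As to the place of the saddle point between the two sides, the blind forecast that the transition state would be central holds: this is a central transition state.

How do the two sides compare in energy? The calculation yields a reaction energy that comes to -16.1 kcal/mol. At this level the product is more stable, relative to the separate reactants, than the forecaster had judged. For the way back there is a reverse barrier of 50.3 kcal/mol above the product.

How high is the forward climb? The data set's energies give a 34.2 kcal/mol barrier above the separate reactants. Regarding this height, the blind forecast of 36.0 kcal/mol for the barrier was 1.8 kcal/mol too high, which counts as a hit.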